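In `c1c(cc(cc1)C(F)(F)F)Nc1c(-c2s[c:1](nn2)[O-:7])cccc1.c1([CH2:2][Br:8])ccc(F)cc1>>Fc1ccc([CH2:2][O:7][c:1]2sc(nn2)-c2ccccc2Nc2cccc(c2)C(F)(F)F)cc1.[Br-:8]` I have to make O7-C2 and break C2-Br8. The step is an SN2 attack on an alkyl halide by an aryloxide.

Now the structures. The substrate holds a five-membered ring of two carbons, two nitrogens and one sulfur. O7 stands on C1 of that ring and carries the negative charge. C1 has a ring nitrogen on one side and the ring sulfur on the other. The second ring carbon bears a benzene ring, and the next position of that benzene ring bears an amine nitrogen. That nitrogen links a further benzene ring with the trifluoromethyl group. On the other partner, C2 is a methylene carbon. It bears Br8 and a benzene ring with fluorine para to C2.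

C2 is the atom where both changes meet. I write down my questions. How long are the two bonds at the transition state? How straight is the line from O7 to Br8? Which partner gives electrons? What is the barrier?

I take the lengths. The reactant has C2-Br8 measuring 1.98 Å at the path's reactant end. The transition state has lengths of 1.93 Å for O7-C2 and 2.60 Å for C2-Br8 at the saddle point. The product has O7-C2 at 1.48 Å in the path's last minimum.

Now the line at C2. The computed structure has O7-C2-Br8 at 167° at the saddle point.

Next, the bonding itself. GFN2-xTB supplied the Wiberg bond orders and the charges. How far has each bond changed? The computation shows a bond order of 0.36 for O7-C2 at the saddle, beside a bond order of 0.40 for C2-Br8. What about O7-C1, the bond on the ring side of O7? Here I read a bond order of 1.37 for O7-C1.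

Which way does charge go? The substrate has given up charge at the transition state, and the fluorobenzyl bromide has taken up charge at the saddle point.

That leaves the height. For the energy, gas-phase electronic energy is meant, measured from the two partners' complex, if nothing else is said. OrbMol v2 (a neural network potential) produced both energies and geometries. I commit to the number: this step has an 18.9 kcal/mol barrier. The barrier belongs to one initial conformer. The potential imitates ωB97M-V with def2-TZVPD.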